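`C[Si](C)(C)[N:2]=[N+:5]=[N-:3].C[CH:6]=[CH2:7]>>C[Si](C)(C)[N:2]1[N:5]=[N:3][CH2:7][C@H:6]1C`

`FC(F)(F)c1ccc([N:2]=[N+:5]=[N-:3])cc1.C[CH:6]=[CH2:7]>>C[C@@H:6]1[N:2](c2ccc(C(F)(F)F)cc2)[N:5]=[N:3][CH2:7]1`

As drawn, from left to right, either reaction is a 1,3-dipolar cycloaddition of an azide to an alkene.

The single change between the two structures is the group on N2. In the trimethylsilyl member, a silicon atom bearing three methyl groups is bonded directly to N2. In the 4-(trifluoromethyl)phenyl member, a carbon of a benzene ring is bonded to N2, and the trifluoromethyl group stands para to that carbon. In both members, then, the varied group is attached at an atom that gains a bond in the reaction; the trifluoromethyl group itself lies further off, across the ring.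

The remainder of the drawing is common to both members. Each azide is a chain of three nitrogen atoms, N2, N5 and N3, with the formal positive charge on N5 and the formal negative charge on N3. The partner is propene, in which the double bond C6-C7 links C6, the carbon bearing the methyl group, to the terminal methylene carbon C7. Two bonds form: N2-C6 and N3-C7. No bond is drawn as breaking. C6-C7 drops to a single bond, and N2-N5 drops to a single bond.

Each product is a triazoline, a five-membered ring of N2, N5, N3, C7 and C6 with a double bond between N5 and N3. Its methyl group stands on C6, the ring neighbour of N2, and C7 is a methylene carbon bonded to N3.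

No lower barrier is named where the two lie within 1.0 kcal/mol; the barriers are told in electronic energy, in the gas phase; for either member a barrier is the height above the separated molecules; each structure is the one optimised at B3LYP-D3(BJ)/def2-SVP, whatever the level of its energy.

At M06-2X/def2-TZVP the calculation gives 25.2 kcal/mol for the trimethylsilyl member and 20.8 kcal/mol for the 4-(trifluoromethyl)phenyl member; the 4-(trifluoromethyl)phenyl member's is the lower by 4.4 kcal/mol.

At ωB97M-V/def2-TZVP, the trimethylsilyl member has a barrier of 23.0 kcal/mol and the 4-(trifluoromethyl)phenyl member one of 18.6 kcal/mol: the two lie 4.4 kcal/mol apart, and the 4-(trifluoromethyl)phenyl member has the lower barrier.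

Between M06-2X/def2-TZVP and ωB97M-V/def2-TZVP the two barriers move by -2.2 kcal/mol (the trimethylsilyl member) and -2.2 kcal/mol (the 4-(trifluoromethyl)phenyl member); the gap, the 4-(trifluoromethyl)phenyl member's barrier less the trimethylsilyl member's, stays at -4.4 kcal/mol: no move, to the tenth.

For the 490 pairs counted in this class, which 505 reactions make up, a single barrier moves by a median of 2.3 kcal/mol, the gap of a pair by a median of 0.2 kcal/mol, signs left aside; eight of ten gaps keep within 0.4 kcal/mol; 271 of the pairs have a gap that is called at M06-2X/def2-TZVP: at ωB97M-V/def2-TZVP the order is kept in 256 of these, turned round in none and too close to call in 15; this pair is one of those counted.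

With a further pair of the class in view, carry the gap over from M06-2X/def2-TZVP to ωB97M-V/def2-TZVP unchanged and allow 0.4 kcal/mol, which covers eight cases of ten; against a gap's 0.2 kcal/mol, a barrier's own median move is 2.3 kcal/mol: twice as much or more; these numbers leave aside how near either level comes to the truth.

For this pair the gap's move is 0.0 kcal/mol: within the 0.4 kcal/mol of eight in ten; and the order stands: the lower barrier is the 4-(trifluoromethyl)phenyl member's at M06-2X/def2-TZVP and at ωB97M-V/def2-TZVP.

How often such an estimate holds was counted on some computed cases of the class; for further cases it may hold less often.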